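`C[C:5](CC#N)=[CH2:10].Fc1c(F)c(F)c([C:2](=[O:8])[O:7][OH:4])c(F)c1F`

In the alkene, C5 is the substituted end of the double bond: it carries a methyl group and a cyanomethyl group, and its partner C10 is a methylene end. A methylene carbon separates the cyano group from C5, and the cyano group takes no part in the drawn bond changes. In the peracid, O4 is the terminal oxygen of the peroxide unit: it carries H4 and is joined through O7 to the carbonyl carbon C2, which also bears the carbonyl oxygen O8 and a phenyl ring with five fluorine atoms. The change as drawn is `C[C:5](CC#N)=[CH2:10].Fc1c(F)c(F)c([C:2](=[O:8])[O:7][OH:4])c(F)c1F>>C[C@@:5]1(CC#N)[CH2:10][O:4]1.Fc1c(F)c(F)c([C:2]([OH:8])=[O:7])c(F)c1F`. Reading the two sides against each other, C10-O4 and C5-O4 form, and O4 closes a ring with C10 and C5. O4-O7 breaks and O4-H4 breaks, while H4-O8 forms, so H4 ends up on O8 of the carboxylic acid. In that acid, as drawn, O7-C2 rises to a double bond and C2-O8 drops to a single bond; in the new ring, C5-C10 drops to a single bond. That makes three bonds that form and two that break.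

As drawn, from left to right, this step is an epoxidation of an alkene by a peracid (the Prilezhaev reaction).

For the path itself, the level is B3LYP-D3(BJ)/def2-SVP in the gas phase and the energies are given in electronic energy, unless something else is named; a barrier is counted from the complex of the two partners. The charges are IAO charges and the bond orders are of Wiberg's kind, in the IAO basis. The atoms to watch are O4 and H4, which between them stand in all five of these bonds. In the calculation, at 1% of the stretch of the path in which the bonds change the electronic energy at B3LYP-D3(BJ)/def2-SVP in the gas phase is 8.3 kcal/mol above the complex of the two partners, with C10-O4 at 2.45 Å (bond order 0.05), C5-O4 at 2.46 Å (0.04), H4-O8 at 1.75 Å (0.09), O4-H4 at 0.99 Å (0.75), O4-O7 at 1.48 Å (0.91).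

Where does the transition state lie? The transition state lies at 38% of the stretch of the path in which the bonds change. How high is it? The calculation gives a barrier of 16.9 kcal/mol in electronic energy above the complex of the two partners at B3LYP-D3(BJ)/def2-SVP in the gas phase. Beside it stands a barrier of 24.6 kcal/mol in electronic energy above the complex of the two partners at ωB97M-V/def2-TZVP//B3LYP-D3(BJ)/def2-SVP in the gas phase. How far have the bond changes come at that point? Judged by how far the bond changes have come at the transition state, 26% on average (under 40% early, over 60% late), the transition state is early; the per cent of the stretch says where it lies on the way, which is another measure. Of the two bonds that break, which stands further along there? At the transition state, O4-H4 is less advanced than O4-O7. Turning to the new bonds at O4, at the transition state, C10-O4 is further along than O4-H4, and at the transition state, O4-H4 is less advanced than C5-O4.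

Do the bonds change together or one after the other? Along the path O4-H4 lags behind O4-O7, and along the path H4-O8 lags behind O4-O7. Along the path H4-O8 and O4-H4 change together. Placed on the stretch, O4-O7 reaches half of its change at 41% of the stretch of the path in which the bonds change; C10-O4 reaches half of its change at 51% of that stretch; C5-O4 reaches half of its change at 59% of that stretch. For the two bonds at H4, H4-O8 reaches half of its change at 83% of that stretch, and O4-H4 reaches half of its change at 84% of that stretch. The path has a single stage.

The bond to look at now is H4-O8, with O4-H4 beside it. In the calculation, at 100% of the stretch of the path in which the bonds change the electronic energy at B3LYP-D3(BJ)/def2-SVP in the gas phase is 33.3 kcal/mol below the complex of the two partners, with C10-O4 at 1.51 Å (bond order 0.90), C5-O4 at 1.61 Å (0.81), H4-O8 at 1.01 Å (0.69), O4-H4 at 1.59 Å (0.17), O4-O7 at 2.33 Å (0.02). At 100% of that stretch the path is not yet at its end: the energy there lies 25.4 kcal/mol above the minimum at the product end of the path. The calculation assigns the step a -58.7 kcal/mol reaction energy in electronic energy between the minima at the two ends of the path at B3LYP-D3(BJ)/def2-SVP in the gas phase.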